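The drawn reaction is `[C@@H]12CC[C@](C)(C2(C)C)/C(=N/CCOC[C:2]#[CH:7])C1.C1C([N:6]=[N+:5]=[N-:9])CCCC1>>C[C@]12CC[C@H](C/C1=N\CCOC[c:2]1[n:9][n:5][n:6]([cH:7]1)C1CCCCC1)C2(C)C`. On the left, the substrate ends in an alkyne: C7 carries hydrogen, and C2 carries the methylene group of an ether. An ether oxygen and a two-carbon chain link that methylene group to an imine nitrogen, and the imine carbon belongs to a bridged bicyclic frame with a carbon bearing two methyl groups. In the cyclohexyl azide, N6 carries the cyclohexyl ring, N5 is the central nitrogen and N9 is the end nitrogen. On the right, C7-N6 forms and C2-N9 forms. The product holds a five-membered triazole ring.

Read left to right, the step is a cycloaddition of an azide to a terminal alkyne that gives the 1,4-triazole.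

How high should the barrier be? The forecaster was shown the structures, the bonds that change, the method and the questions, but no number. The forecaster judged the alkyl groups on both partners to be electronically modest. It reasoned that the ether group would withdraw electrons only slightly. The forecaster reasoned that neither ring tension nor a metal would assist the reaction. The barrier should therefore be typical of an unactivated azide and alkyne pair. The forecaster thought the main cost would be bending both partners out of linearity. Orbital interaction should repay that cost only in part.

What should the forming bonds look like at the transition state? The forecaster thought N9 the less hindered end of the azide, and mistook it for the more nucleophilic end, which is in fact the substituted nitrogen, N6. It reasoned that N9 could approach closely. The forecaster expected N6 to stay further away because of its cyclohexyl group. C7-N6 would therefore be the longer of the forming bonds, and C2-N9 would be somewhat more advanced.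

Now the energies. Values are gas-phase electronic energy, measured from the complex of both partners. Coordinates and energies stem from a neural network potential named OrbMol v2. The potential was built to copy ωB97M-V/def2-TZVPD. A small network taught on like steps at the potential's target DFT level corrected geometries and energies alike.

How high is the climb? The calculation puts the step at an activation barrier of 23.4 kcal/mol. The blind guess of 21.0 kcal/mol for the barrier lies 2.4 kcal/mol under the calculated value. One conformer and arrangement of the partners was followed, and a lower one may exist.

How do the two sides of the reaction compare? The comparison gives a reaction energy that comes to -70.8 kcal/mol between the minima at either end.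

What do the bonds look like at the saddle point? Charges and Wiberg bond orders stem from GFN2-xTB. The forming bonds carry a bond order of 0.25 for C7-N6 in the transition state and a bond order of 0.27 for C2-N9. Within the alkyne unit stands a bond order of 2.58 for C7-C2. Within the azide unit stand a bond order of 1.48 for N6-N5 and a bond order of 2.06 for N5-N9.

How long are the forming bonds? Set against C7-N6 measuring 1.35 Å at the path's end, the optimised saddle point shows C7-N6 of length 2.15 Å at the transition state. The guess of 2.20 Å for C7-N6 is 0.05 Å longer than the calculated value. For the other forming bond, the product has C2-N9 at 1.36 Å at the end of the path, and the saddle point has a C2-N9 length of 2.13 Å at the transition state. The forecast of 2.12 Å for C2-N9 is 0.01 Å shorter than the calculated value.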